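In `C[Si](C)(C)[C:8]1=[CH:7][C@H:2]([SiH3:1])[CH:4]=[CH:3]1>>C[Si](C)(C)[C:8]1=[CH:3][C@@H:4]([SiH3:1])[CH:2]=[CH:7]1`, the bonds to deal with are plain enough: Si1-C4 forms and Si1-C2 breaks. As drawn, from left to right, this step is a [1,5]-sigmatropic shift of a silyl group around a cyclopentadiene ring.

Take the drawing the way you would push arrows on a route sketch. The ring has five carbons, C2, C7, C8, C3 and C4, and the trimethylsilyl group stays on C8 on both sides. On the left the silyl group, with Si1 as its silicon, stands on C2, C8 is double-bonded to C7, and C4 is double-bonded to C3. C2 and C4 are directly bonded, so the silyl group moves to the next ring atom over. The double bonds have to shift with it. C2-C7 rises to a double bond and C3-C8 rises to a double bond. C4-C3 drops to a single bond and C8-C7 drops to a single bond. Labels aside, the two sides are drawn as mirror images.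

The saddle point and the minima on both sides were optimised at B3LYP-D3(BJ)/def2-SVP, and every other level here is a single point on those geometries. I want two things from this calculation. How high is the climb for the silyl group on its way from C2 to C4? And how far does that number differ from level to level, with the reaction energy beside it?

For everything below, energies are given in electronic energy at B3LYP-D3(BJ)/def2-SVP in the gas phase, unless something else is named, and a barrier is counted from the reactant at its lowest located minimum. The saddle point comes with a barrier in electronic energy above the reactant at its lowest located minimum at B3LYP-D3(BJ)/def2-SVP in the gas phase that comes to 14.2 kcal/mol. The two sides are linked by a reaction energy of 0.0 kcal/mol in electronic energy between the separate, relaxed molecules of the two sides at B3LYP-D3(BJ)/def2-SVP in the gas phase.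

Now the other levels, one at a time, beginning with the one that keeps the basis set of the optimisation and swaps the functional. What does a route planner read there? The calculation has a barrier in electronic energy above the reactant at its lowest located minimum at ωB97X-D/def2-SVP//B3LYP-D3(BJ)/def2-SVP in the gas phase that comes to 14.1 kcal/mol. Across the step stands a reaction energy of 0.0 kcal/mol in electronic energy between the separate, relaxed molecules of the two sides at ωB97X-D/def2-SVP//B3LYP-D3(BJ)/def2-SVP in the gas phase. In electronic energy in the gas phase, the change from B3LYP-D3(BJ)/def2-SVP to ωB97X-D/def2-SVP//B3LYP-D3(BJ)/def2-SVP moves the barrier, counted from the reactant at its lowest located minimum, by 0.1 kcal/mol, which counts as about the same.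

Next, keep that functional and change the basis set. This single point returns a barrier in electronic energy above the reactant at its lowest located minimum at ωB97X-D/def2-TZVP//B3LYP-D3(BJ)/def2-SVP in the gas phase that comes to 13.6 kcal/mol. Left and right are linked by a reaction energy of 0.0 kcal/mol in electronic energy between the separate, relaxed molecules of the two sides at ωB97X-D/def2-TZVP//B3LYP-D3(BJ)/def2-SVP in the gas phase. In electronic energy in the gas phase, the change from B3LYP-D3(BJ)/def2-SVP to ωB97X-D/def2-TZVP//B3LYP-D3(BJ)/def2-SVP moves the barrier, counted from the reactant at its lowest located minimum, by 0.6 kcal/mol, which counts as about the same.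

One further functional remains, on that same basis set. What does it give for the climb and for the step as a whole? Here the saddle point comes with a barrier in electronic energy above the reactant at its lowest located minimum at M06-2X/def2-TZVP//B3LYP-D3(BJ)/def2-SVP in the gas phase that comes to 11.6 kcal/mol. The two sides carry a reaction energy of 0.0 kcal/mol in electronic energy between the separate, relaxed molecules of the two sides at M06-2X/def2-TZVP//B3LYP-D3(BJ)/def2-SVP in the gas phase. In electronic energy in the gas phase, the change from B3LYP-D3(BJ)/def2-SVP to M06-2X/def2-TZVP//B3LYP-D3(BJ)/def2-SVP lowers the barrier, counted from the reactant at its lowest located minimum, by 2.6 kcal/mol.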